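`N[CH:5]=[CH2:3].N#C[CH:7]=O`

Let us write up the bonds that have to be made and broken. C3-C7 forms and C5-H7 forms, while C7-H7 breaks. The two molecules on the board are `N[CH:5]=[CH2:3]` and `N#C[CH:7]=O`, and what comes out is `N#C[C:7](=O)[CH2:3][CH2:5]N`.

We read the structures slowly. C3 is the methylene end of the alkene, and C5 is the carbon that bears the amino group. C7 is the carbonyl carbon of the other molecule; it carries the cyano group and H7. In the product C7 is joined to C3, and the former H7 sits on C5. C3-C5 drops to a single bond. So the aldehyde hydrogen and its carbon are delivered across the alkene in the same step, and at the saddle point the reacting atoms C3, C5, H7 and C7 form a ring of four atoms.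

Now we need an energy, and with it a convention: the level is B3LYP-D3(BJ)/def2-SVP in the gas phase and the energies are given in electronic energy, unless something else is named; a barrier is counted from the separated molecules. The geometries, the saddle point's and those of the minima on both sides, come from that level, and every other level is a single point on them.

How high is the climb into this four-membered arrangement? For the geometry's own level the calculation gives a barrier of 28.0 kcal/mol in electronic energy above the separated molecules at B3LYP-D3(BJ)/def2-SVP in the gas phase.

What does the same functional give once its dispersion term is left away? We find a barrier of 33.1 kcal/mol in electronic energy above the separated molecules at B3LYP/def2-SVP//B3LYP-D3(BJ)/def2-SVP in the gas phase. On that term itself, at B3LYP-D3(BJ)/def2-SVP, in electronic energy, the D3(BJ) dispersion term lowers the barrier, counted from the separated molecules, by 5.1 kcal/mol.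

Next we change the functional and the basis set. What does the number become there? The calculation gives a barrier of 31.4 kcal/mol in electronic energy above the separated molecules at M06-2X/def2-TZVP//B3LYP-D3(BJ)/def2-SVP in the gas phase. As for the shift, going from B3LYP-D3(BJ)/def2-SVP to M06-2X/def2-TZVP//B3LYP-D3(BJ)/def2-SVP, in electronic energy in the gas phase, raises the barrier, counted from the separated molecules, by 3.4 kcal/mol.

One functional remains on our board, with the same basis set. Here the calculation gives a barrier of 31.3 kcal/mol in electronic energy above the separated molecules at ωB97M-V/def2-TZVP//B3LYP-D3(BJ)/def2-SVP in the gas phase. Against the geometry's own level, going from B3LYP-D3(BJ)/def2-SVP to ωB97M-V/def2-TZVP//B3LYP-D3(BJ)/def2-SVP, in electronic energy in the gas phase, raises the barrier, counted from the separated molecules, by 3.3 kcal/mol.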